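Start at the reactant end of the path, before any bond has started to change. Here is the reaction as drawn: `[CH2:4]=[S+:6][O-:3].FC(F)(F)c1ccc([C:2]#[CH:8])cc1>>FC(F)(F)c1ccc([C:2]2=[CH:8][O:3][S:6][CH2:4]2)cc1`. As drawn, from left to right, this step is a 1,3-dipolar cycloaddition of a sulfine (a thiocarbonyl oxide) to an alkyne.

What is the left-hand partner? It is the sulfine `[CH2:4]=[S+:6][O-:3]`, a chain of three heavy atoms: the methylene carbon C4, the sulfur S6 and the oxygen O3. C4 carries two hydrogens and is doubly bonded to S6. S6 bears a formal plus charge and O3 a formal minus charge, and a single line joins the two.

And the other partner? It is the terminal alkyne `[CH:8]#[C:2]c1ccc(C(F)(F)F)cc1`. Its triple bond runs between C2 and C8. C8 is the end of the chain and carries one hydrogen. C2 carries the aryl group: a benzene ring joined directly to C2, with a trifluoromethyl group para to that attachment.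

Which atoms meet? Read the product `FC(F)(F)c1ccc([C:2]2=[CH:8][O:3][S:6][CH2:4]2)cc1` and follow the labels. C4 is now bonded to C2, and O3 is now bonded to C8. So the two ends of the sulfine chain close onto the two carbons of the alkyne, and the product holds a five-membered ring: C2, C8, O3, S6, C4 and back to C2.

What has to change on the way? Two bonds form: C4-C2 and O3-C8. C4-S6 drops to a single bond, and C2-C8 drops to a double bond. The formal charges on S6 and O3 are absent from the product as drawn.

What does the new ring carry at its atoms? C2 keeps the aryl group and is doubly bonded to C8. C8 keeps its hydrogen and is now bonded to O3. C4 keeps its two hydrogens and stands between C2 and S6. O3 and S6 carry no substituent. So the aryl-bearing carbon is the one joined to the methylene carbon, and the carbon with the hydrogen is the one joined to oxygen.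

At the saddle point the reacting atoms form a ring of five atoms. How far have C4-C2 and O3-C8 come there?

A bond's progress is the share made of its change in Wiberg bond order from end to end of the path; the energies, electronic, in the gas phase, at B3LYP-D3(BJ)/def2-SVP, count from the complex of the two partners. The barrier comes to 20.2 kcal/mol, the reaction energy to -58.7 kcal/mol. At the saddle point C4-C2 measures 2.32 Å (bond order 0.30) and O3-C8 measures 2.02 Å (bond order 0.37). 30%: so far, on the mean, the two forming bonds have come at the saddle point; over 405 steps of the class, computed alike, the median is 30%, and the middle eight tenths run from 28% to 31%: this step lies at that median. Up to a reaction energy of -57.5 kcal/mol, their median, these steps make up the more downhill half, with saddle points at a median of 29%; the other half at 30%: within a point of each other: in this class the two halves do not part; this step is of the more downhill half. Taken class by class, 87 classes computed alike: the classes' saddle points lie at a median of 27% in the third with the most downhill median reaction energies (-107.9 kcal/mol to -31.5 kcal/mol), 39% in the middle third, 51% in the third at the uphill end (-9.5 kcal/mol to +39.7 kcal/mol); this step's class, at -57.5 kcal/mol, belongs to the first third; for related steps textbooks know this direction, the more downhill the earlier the saddle point, as the Hammond postulate. Within 2 points of the median of this step's class: there lie eight of ten or more of its steps, and so much a next step of the class has to allow for. Oxidised sulfur needs a larger basis than def2-SVP. With the geometries unchanged, a better level, ωB97M-V/def2-TZVP, gives this step a barrier of 27.5 kcal/mol and a reaction energy of -47.6 kcal/mol. At ωB97M-V/def2-TZVP the median reaction energy for this step's class would be about -50 kcal/mol in place of -57.5 kcal/mol.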